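`C[C@@H:6](c1c(F)c(F)c(F)c(F)c1F)[OH:9].FC[CH:7]=[O:3]>>C[C:6](c1c(F)c(F)c(F)c(F)c1F)=[O:9].FC[CH2:7][OH:3]`

`C[C@@H:6](c1cccc(C(F)(F)F)c1)[OH:9].FC[CH:7]=[O:3]>>C[C:6](c1cccc(C(F)(F)F)c1)=[O:9].FC[CH2:7][OH:3]`

Each of the two reactions drawn here, read from left to right, is an uncatalysed transfer of two hydrogens from an alcohol to a carbonyl group.

Common to the pentafluorophenyl member and the 3-(trifluoromethyl)phenyl member is the reacting framework. The carbonyl partner in each is fluoroacetaldehyde, whose carbonyl carbon C7 is double-bonded to O3 and carries a hydrogen and a fluoromethyl group. The other partner in each is a secondary alcohol: its carbon C6 bears a methyl group, an aryl group, the hydrogen H6 and the hydroxyl oxygen O9, which holds the hydrogen H9. Two bonds form, H6-C7 and H9-O3, and two break, H6-C6 and O9-H9. C6-O9 rises to a double bond, and C7-O3 drops to a single bond.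

The one group that is changed is the aryl group on C6, so it stands directly on an atom that gives up a bond in the reaction. In the pentafluorophenyl member, the six-membered ring carries five fluorine atoms, one on every ring carbon except the point of attachment. In the 3-(trifluoromethyl)phenyl member, the ring carries a single trifluoromethyl group in the meta position, and its other ring positions hold hydrogens. The products of each reaction are an aryl methyl ketone, in which C6 is double-bonded to O9 and still carries the methyl and aryl groups, and the fluorinated alcohol in which C7 holds the former H6 and O3 holds the former H9.

One set of geometries, from the gas phase, serves both media; the zero of both barriers is the separated molecules; two barriers that lie 1.0 kcal/mol or less apart count as too close to call; the kind of energy and the level stay the same throughout: electronic energy, at B3LYP-D3(BJ)/def2-SVP.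

The pentafluorophenyl member's barrier stands at 17.2 kcal/mol and the 3-(trifluoromethyl)phenyl member's at 13.2 kcal/mol in the gas phase; the 3-(trifluoromethyl)phenyl member's is the lower by 4.0 kcal/mol.

For the pentafluorophenyl member the barrier in a conductor-like polarizable continuum model of acetonitrile is 19.1 kcal/mol, for the 3-(trifluoromethyl)phenyl member it is 15.5 kcal/mol; between the two lies a gap of 3.6 kcal/mol, the 3-(trifluoromethyl)phenyl member being the lower.

Going from the gas phase to the conductor-like model of acetonitrile, the barrier of the pentafluorophenyl member moves by +1.9 kcal/mol, that of the 3-(trifluoromethyl)phenyl member by +2.3 kcal/mol; the gap, the 3-(trifluoromethyl)phenyl member's barrier less the pentafluorophenyl member's, goes from -4.0 kcal/mol to -3.6 kcal/mol: a move of 0.4 kcal/mol.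

Among 271 counted pairs that 267 reactions of the class form, barriers move by 2.4 kcal/mol in the median, gaps by 0.4 kcal/mol, each taken without its sign; in eight of ten pairs the gap moves by 0.9 kcal/mol at most; 163 of the pairs have a gap that is called in the gas phase: in the conductor-like model of acetonitrile the order is kept in 133 of these, turned round in none and too close to call in 30; this pair is among those counted.

Should a further pair of this class come up, the gap in the conductor-like model of acetonitrile is usually found within 0.9 kcal/mol of the gap in the gas phase; a single barrier is another matter: its median move, 2.4 kcal/mol, is at least twice the gap's, 0.4 kcal/mol; none of these numbers says how accurate the continuum model is.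

This pair's gap moves by 0.4 kcal/mol, within the allowance of 0.9 kcal/mol; and the order stands: the lower barrier is the 3-(trifluoromethyl)phenyl member's in the gas phase and in the conductor-like model of acetonitrile.

How often such an estimate holds was counted on some computed cases of the class; for further cases it may hold less often.

Outside that comparison, on the same geometries, the more reliable ωB97M-V/def2-TZVP gives gas-phase barriers of 28.0 kcal/mol for the pentafluorophenyl member and 23.9 kcal/mol for the 3-(trifluoromethyl)phenyl member.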